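Which bonds have to be made and which broken can be read straight from the drawing: `C[C:1]#[N+:6][N-:8]/[C:2](C)=[N:9]/c1ccncc1>>C[c:1]1[n:6][n:8][c:2](C)[n:9]1-c1ccncc1`. The step drawn here, read from left to right, is a ring closure of an N-imidoyl nitrile imine to a 4H-1,2,4-triazole. C1-N9 is the one bond to make, and no bond has to be broken. In the reactant, C1 is the carbon end of a triple bond to N6, which carries the positive formal charge. N6 is joined to N8, which carries the negative formal charge. N8 is bonded to C2, and C2 has a double bond to N9. The new bond joins C1 and N9, the two ends of this open chain of five atoms, and gives a five-membered ring of three nitrogens and two carbons. In the product, C1-N6 is a double bond where it was triple, N8-C2 rises to a double bond, and C2-N9 drops to a single bond. Both formal charges are gone. C1 carries a methyl group, and so does C2. N9 carries a pyridine ring, joined through the carbon opposite the pyridine nitrogen. Every barrier here is an electronic energy at B3LYP-D3(BJ)/def2-SVP; nothing was optimised in a solvent model: the gas-phase geometries are kept, and the energy in such a model is computed on them as they are; a barrier is counted from the reactant at its lowest located minimum. This step's barrier stands at 5.5 kcal/mol in the gas phase and at 5.9 kcal/mol in a conductor-like polarizable continuum model of toluene: a change of +0.4 kcal/mol. Taking the 44 counted steps of the class together, the barrier shifts by a median of +0.5 kcal/mol, in eight of ten steps by +0.2 kcal/mol to +0.8 kcal/mol; this step is one of the counted; it lies within that span. If a further step of this class is in question, add 0.5 kcal/mol to the value in the gas phase, and the result estimates that step's barrier in the conductor-like model of toluene; the margin that goes with the estimate is 0.3 kcal/mol (so far does the span reach from its median); no error of a continuum model is in that margin, only the spread of the shift; at 0.3 kcal/mol the margin is over half of the median's 0.5 kcal/mol: the rule says which way the barrier shifts rather than how far. This step's barrier by the rule is 5.5 kcal/mol plus 0.5 kcal/mol, which is 6.0 kcal/mol, while the conductor-like model of toluene gives 5.9 kcal/mol, and that leaves 0.1 kcal/mol, inside the margin; had nothing been added, 0.4 kcal/mol would lie between the two.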